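Look at what the forecaster could see: the drawn structures, the bonds that change, the level, the medium and the question put to it. What it could not see was any number of the calculation. Here is the step as drawn: `COC(OC)[C@H:2]1[C:1](=O)[CH:4]=[C:9]1C(F)(F)F>>COC(OC)/[CH:2]=[C:9](/C(F)(F)F)[CH:4]=[C:1]=O`.

The step drawn here, read from left to right, is an electrocyclic ring opening of a cyclobutenone to a vinylketene.

Read the left side with me. The ring has four atoms: C1, C2, C9 and C4. C1 is the carbonyl carbon, C2 is a saturated carbon carrying the acetal group with its two methoxy groups, C9 carries the trifluoromethyl group, and C4 and C9 share the ring double bond. On the right the ring is gone. C1-C2 breaks, C9-C2 rises to a double bond, C1-C4 rises to a double bond, and C4-C9 drops to a single bond.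

So what can you say with nothing but these drawings? The forecaster reasoned that opening the four-membered ring would drive the step. It expected the carbonyl beside C1-C2 to weaken that bond, and it expected the growing ketene to be well stabilized. The forecaster judged the effect of the trifluoromethyl group on C9 to be small. It mistakenly took the acetal group on C2 to turn outward, at little extra cost, though the drawn product has that group turned inward, cis to C4. From these points the forecaster inferred a figure for the barrier. And the transition state? The forecaster pictured one with the breaking bond stretched substantially and its ends not yet fully rotated. It guessed a length for C1-C2 between the intact bond and the separated carbons, and it concluded that the position would be central.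

Now turn to the calculation, and take the breaking bond. Along the computed path you meet C1-C2 measuring 1.57 Å at the reactant end of the path, then C1-C2 measuring 2.13 Å at the transition state. The forecast of 2.10 Å for C1-C2 was 0.03 Å too short, which counts as a hit.

How high is the climb? Unless something else is named, an energy here is an electronic energy at ωB97M-V/def2-TZVP on geometries from B3LYP-D3(BJ)/def2-SVP in the gas phase, and a barrier is counted from the reactant at its lowest located minimum. For this step the calculation gives a barrier in electronic energy above the reactant at its lowest located minimum at ωB97M-V/def2-TZVP//B3LYP-D3(BJ)/def2-SVP in the gas phase that comes to 30.4 kcal/mol. The blind forecast of 29.0 kcal/mol for the barrier in electronic energy above the reactant at its lowest located minimum at ωB97M-V/def2-TZVP//B3LYP-D3(BJ)/def2-SVP in the gas phase was 1.4 kcal/mol too low, which counts as a hit.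

And where does the step end? Across the step you get a -4.6 kcal/mol reaction energy in electronic energy between the separate, relaxed molecules of the two sides at ωB97M-V/def2-TZVP//B3LYP-D3(BJ)/def2-SVP in the gas phase. What about the shape of the path? The path runs in one stage.

What does the transition state look like? The bond orders are of Wiberg's kind, in the IAO basis and the charges are IAO charges, at B3LYP-D3(BJ)/def2-SVP. Take the two carbons of the breaking bond: the calculation has a charge of 0.38 e on C1 at the reactant end of the path and a charge of 0.41 e on C1 at the transition state. At the other carbon stand a charge of -0.18 e on C2 at the reactant end of the path and a charge of -0.23 e on C2 at the transition state. Now the bonds. The optimised structure has C1-C2 with a bond order of 0.40 and C1-C4 with a bond order of 1.31. Beside them stand C9-C2 with a bond order of 1.31 and C4-C9 with a bond order of 1.42. C1-C2 stands at 60% of its change in bond order. The blind forecast that the transition state would be central holds: this is a central transition state.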